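`C[O:9][C:2](=[O:4])/[C:8](O)=[N:1]\O`

Two bonds carry this step: O9-N1 forms and C2-O9 breaks. Everything that follows has to be checked against those two. The reactant is `C[O:9][C:2](=[O:4])/[C:8](O)=[N:1]\O` and the product is `C[O:9][N:1](O)[C:8](O)=[C:2]=[O:4]`. In the reactant the methoxy oxygen O9 sits on the ester carbon C2, which also bears the carbonyl oxygen O4. C2 is joined to C8, and C8 is double-bonded to the oxime nitrogen N1. In the product O9 stands on N1, which now bears both a methoxy and a hydroxy group. As drawn, C8-N1 drops to a single bond, and C2-C8 rises to a double bond. The methoxy group thus moves from C2 across C8 to N1, and the reacting atoms O9, C2, C8 and N1 form a ring of four atoms at the transition state.

What has to be known? How high is the climb? Where on the path does the transition state lie? Do the bonds change in one go or in separate episodes? And where do the atoms stand at chosen points along the way?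

Two conventions are needed for any answer. On energies, energies are given in electronic energy at B3LYP-D3(BJ)/def2-SVP in the gas phase, unless something else is named, and a barrier is counted from the minimum at the reactant end of the path. On bonding, by bond order is meant the Wiberg bond order in the IAO basis.

The walk starts near the reactant end, and the things to look at are the distance from O9 to N1 and the grip of C2 on O9. The calculation gives that 26% into the stretch of the path in which the bonds change, the electronic energy at B3LYP-D3(BJ)/def2-SVP in the gas phase stands at 67.2 kcal/mol above the minimum at the reactant end of the path; O9-N1 is 2.21 Å long (bond order 0.06), C2-O9 is 1.48 Å long (0.88).

Is there a pause anywhere between this point and the far end? According to the calculation, along the path the bonds change in one stage. For the migrating oxygen the calculation finds that O9-N1 reaches half of its change at 49% of the stretch of the path in which the bonds change, and that C2-O9 reaches half of its change at 46% of that stretch.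

Where, then, is the top? The calculation finds that the transition state lies at 51% of that stretch, and judged by how far the bond changes have come, the transition state is central.

How high is it? For the path itself the calculation gives a barrier of 95.8 kcal/mol in electronic energy above the minimum at the reactant end of the path at B3LYP-D3(BJ)/def2-SVP in the gas phase. A sceptic asks for a second opinion on the same geometries, and that calculation gives a barrier of 100.0 kcal/mol in electronic energy above the minimum at the reactant end of the path at ωB97M-V/def2-TZVP//B3LYP-D3(BJ)/def2-SVP in the gas phase.

What remains is the product end. There the question is where O9 has come to rest between its two partners, and what energy the molecule keeps. The calculation gives that 100% into the stretch of the path in which the bonds change, the electronic energy at B3LYP-D3(BJ)/def2-SVP in the gas phase stands at 83.8 kcal/mol above the minimum at the reactant end of the path; O9-N1 is 1.48 Å long (bond order 0.90), C2-O9 is 2.36 Å long (0.05).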